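`CO[C:3]1=[CH:7][C:9](=O)[C@H:8]1C(F)(F)F>>CO/[C:3]([CH:7]=[C:9]=O)=[CH:8]\C(F)(F)F`

`CO[C:3]1=[CH:7][C:9](=O)[C@H:8]1CC#N>>CO/[C:3]([CH:7]=[C:9]=O)=[CH:8]\CC#N`

The two reactions shown share their class: either one, taken from left to right as drawn, is an electrocyclic ring opening of a cyclobutenone to a vinylketene.

The trifluoromethyl member and the cyanomethyl member share one core: the left-hand side of each is a four-membered carbon ring with a ketone carbonyl and a methoxy group. The ring runs through C3, C7, C9 and C8. C3 carries the methoxy group and a double bond to C7, C9 is the carbonyl carbon, and C8 joins C9 to C3 and carries one hydrogen and the group that varies. The right-hand side of each is an open chain. C9-C8 breaks, which opens the ring. C9-C7 rises to a double bond, and C7, C9 and the carbonyl oxygen make up the ketene unit. C3-C8 rises to a double bond. C7-C3 drops to a single bond. The one change from one member to the other is the group on C8: trifluoromethyl in the trifluoromethyl member, cyanomethyl in the cyanomethyl member. On both sides this group stands directly on C8, an atom whose bonds change. On the left-hand side, C8 is an end of the breaking bond; on the right-hand side, it is an end of the new double bond to C3. In the cyanomethyl member, one methylene carbon stands between C8 and the cyano group.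

Lower means more negative or less positive, and a lower member is named only where the two differ by more than 1.0 kcal/mol; right-hand side less left-hand side, taken between the reactant and the product, each at its lowest located minimum: that is either member's reaction energy; neither kind of energy has structures of its own: structures and harmonic frequencies are those of B3LYP-D3(BJ)/def2-SVP; the four reaction energies are computed at B3LYP-D3(BJ)/def2-SVP for the gas phase; the zero-point-corrected energy of a molecule is its electronic energy together with what its harmonic vibrations hold at absolute zero. In electronic energy the trifluoromethyl member shows a reaction energy of 6.3 kcal/mol, the cyanomethyl member one of 4.7 kcal/mol: a difference of 1.6 kcal/mol, and the cyanomethyl member lies lower. In the zero-point-corrected energy, 4.7 kcal/mol is computed as the reaction energy of the trifluoromethyl member, 3.2 kcal/mol as that of the cyanomethyl member; the two differ by 1.5 kcal/mol, with the cyanomethyl member the lower. The difference, the cyanomethyl member's reaction energy less the trifluoromethyl member's, is what a formal exchange would cost or give: the cyanomethyl member's reaction forwards together with the trifluoromethyl member's backwards. The trifluoromethyl member's reaction energy shifts by -1.6 kcal/mol between electronic energy and the zero-point-corrected energy; the cyanomethyl member's shifts by -1.5 kcal/mol; with its sign, the difference is -1.6 kcal/mol before and -1.5 kcal/mol after the change, 0.1 kcal/mol apart. For 275 counted pairs from 256 reactions of the class, a pair's difference changes by a median of 0.2 kcal/mol, against 1.1 kcal/mol for a reaction energy alone, both as sizes; in eight pairs out of ten the change is 0.4 kcal/mol or less; of 198 pairs with a lower member in electronic energy, that member is still the lower in the zero-point-corrected energy in 193, the other one in none, and the call is too close in 5; the pairs counted for the class include this pair. On a further pair from this class, the difference in electronic energy is kept as the estimate in the zero-point-corrected energy, with 0.4 kcal/mol either way covering eight cases out of ten; the ranking is kept in 193 of 198 ranked pairs; one reaction energy alone shifts by 1.1 kcal/mol in the median, at least double the 0.2 kcal/mol of a difference; the accuracy of the harmonic treatment is not what these counts test. This pair's own difference changes by 0.1 kcal/mol between the two settings, within the rule's 0.4 kcal/mol; the cyanomethyl member stays the lower member, in electronic energy and in the zero-point-corrected energy.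

How often such an estimate holds was counted on some computed cases of the class; for further cases it may hold less often.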